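`C[C:4]1(C)[CH:1]=[CH:8][C:5](CC#N)=[CH:2][S:7]1`

The reactant is a six-membered ring with one sulfur atom. C4 carries two methyl groups and is bonded to S7 and C1. S7 has C2 as its other ring neighbour, and C2 bears a hydrogen. The cyanomethyl group stands on C5, next to C2.

The step as drawn is `C[C:4]1(C)[CH:1]=[CH:8][C:5](CC#N)=[CH:2][S:7]1>>C[C:4](C)=[CH:1]/[CH:8]=[C:5](/CC#N)[CH:2]=[S:7]`. As drawn, from left to right, this step is a six-electron ring opening of a 2H-thiopyran, in which the bond from sulfur to the saturated ring carbon breaks, to an open-chain thiocarbonyl compound with a cis middle double bond. Read from the two structures, S7-C4 breaks. C4-C1, C8-C5 and S7-C2 rise to double bonds, and C1-C8 and C5-C2 drop to single bonds. No atom enters or leaves.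

A forecaster with the structures alone would reason from what is drawn. The forecaster reasoned that nothing added or left, and that the path should run in one stage with one saddle point and no intermediate. The forecaster expected the open chain to lie above the ring, and it concluded that the transition state should be late. The forecaster thought that the weak pi bond of the thiocarbonyl group should push the barrier up. It expected the weak carbon-sulfur bond and the two methyl groups on C4 to hold the barrier down. It judged the height of the barrier from these opposing influences.

Now to the calculation, which follows the step from the reactant end of the path to the product end. What follows is electronic energy at B3LYP-D3(BJ)/def2-SVP in the gas phase, with each barrier counted from the minimum at the reactant end of the path, wherever nothing else is named. The charges are IAO charges and the bond orders are of Wiberg's kind, in the IAO basis.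

The bond to follow is S7-C4, the one that breaks as drawn. 4% of the way along the stretch of the path in which the bonds change, the electronic energy at B3LYP-D3(BJ)/def2-SVP in the gas phase lies 5.9 kcal/mol above the minimum at the reactant end of the path; S7-C4 measures 2.02 Å (bond order 0.88).

Where does the transition state lie? The transition state is reached at 71% of the stretch of the path in which the bonds change. The blind forecast that the transition state would be late holds: judged by how far the bond change has come at the transition state, 77% (under 40% early, over 60% late), the transition state is late; the per cent of the stretch says where it lies on the way, which is another measure.

How high is that saddle point? The calculation gives a barrier of 32.0 kcal/mol at ωB97M-V/def2-TZVP//B3LYP-D3(BJ)/def2-SVP in the gas phase, in electronic energy, above the minimum at the reactant end of the path. The path itself has a barrier of 23.9 kcal/mol at B3LYP-D3(BJ)/def2-SVP in the gas phase, in electronic energy, above the minimum at the reactant end of the path. The blind forecast of 27.0 kcal/mol for the barrier in electronic energy above the minimum at the reactant end of the path at B3LYP-D3(BJ)/def2-SVP in the gas phase proved 3.1 kcal/mol too high.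

As to the shape of the path, the blind forecast that the path would run in one stage does not hold: the path runs in two stages through a single transition state, with no minimum between them.

S7 and C4 stay the atoms to watch on the far side of the saddle point. 99% of the way along the stretch of the path in which the bonds change, the electronic energy at B3LYP-D3(BJ)/def2-SVP in the gas phase lies 22.6 kcal/mol above the minimum at the reactant end of the path; S7-C4 measures 2.94 Å (bond order 0.09). The point at 99% of that stretch is not the path's end: its energy stands 3.3 kcal/mol above the minimum at the product end of the path. The step comes with a reaction energy of 19.3 kcal/mol at B3LYP-D3(BJ)/def2-SVP in the gas phase, in electronic energy, between the minima at the two ends of the path.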